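Question: for the cycloaddition `FC(F)(F)/[CH:2]=[CH:8]/[CH:3]=[CH2:1].CNC(=O)[CH:6]=[CH2:4]>>CNC(=O)[C@H:6]1[C@@H:2](C(F)(F)F)[CH:8]=[CH:3][CH2:1][CH2:4]1`, what does "the barrier" amount to, and how does its value depend on the way it is quoted?

Start from the groups next to the reacting atoms. In the diene `FC(F)(F)/[CH:2]=[CH:8]/[CH:3]=[CH2:1]` the trifluoromethyl group stands on C2, while C1 is an unsubstituted methylene end; C8 and C3 lie between them and carry only hydrogen. In the second molecule `CNC(=O)[CH:6]=[CH2:4]` the N-methylamide group stands on C6, and C4 is again a methylene end. Two new bonds close the ring: C1-C4 forms between the two methylene ends, and C2-C6 forms between the two substituted carbons. Within the diene, C1-C3 drops to a single bond and C8-C2 drops to a single bond, while C3-C8 rises to a double bond. In the amide partner, C4-C6 drops to a single bond. The product `CNC(=O)[C@@H]1CCC=C[C@@H]1C(F)(F)F` is a cyclohexene that carries the two substituents on neighbouring ring carbons. At the transition state the reacting atoms form a ring of six atoms, with the diene s-cis and the approach endo.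

How high is this saddle point, and does the height stay put when the same structures are evaluated in other ways?

A convention comes before any value: the level is ωB97M-V/def2-TZVP//B3LYP-D3(BJ)/def2-SVP in the gas phase and the energies are given in electronic energy, unless something else is named; a barrier is counted from the separated molecules. Under that convention the computed result is a 15.3 kcal/mol barrier in electronic energy above the separated molecules at ωB97M-V/def2-TZVP//B3LYP-D3(BJ)/def2-SVP in the gas phase.

Now the level of theory. Set side by side, keeping the structures of the saddle point and of the minima on both sides as B3LYP-D3(BJ)/def2-SVP gave them, the barrier in electronic energy above the separated molecules in the gas phase is 6.9 kcal/mol at B3LYP-D3(BJ)/def2-SVP, 18.6 kcal/mol at B3LYP/6-31G(d), 6.9 kcal/mol at B3LYP-D3(BJ)/6-31G(d), 9.3 kcal/mol at M06-2X/6-31G(d) and 15.3 kcal/mol at ωB97M-V/def2-TZVP. Each of the others can be referred to the level that produced the geometry. For the functional taken alone, going from B3LYP-D3(BJ)/def2-SVP to B3LYP/6-31G(d)//B3LYP-D3(BJ)/def2-SVP, in electronic energy in the gas phase, raises the barrier, counted from the separated molecules, by 11.8 kcal/mol. With the correction kept and only the basis changed, going from B3LYP-D3(BJ)/def2-SVP to B3LYP-D3(BJ)/6-31G(d)//B3LYP-D3(BJ)/def2-SVP, in electronic energy in the gas phase, moves the barrier, counted from the separated molecules, by 0.0 kcal/mol, which counts as about the same. For the third case, going from B3LYP-D3(BJ)/def2-SVP to M06-2X/6-31G(d)//B3LYP-D3(BJ)/def2-SVP, in electronic energy in the gas phase, raises the barrier, counted from the separated molecules, by 2.5 kcal/mol.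

What does a surrounding medium do to the same barrier? For toluene, going from the gas phase to a conductor-like polarizable continuum model of toluene at B3LYP-D3(BJ)/def2-SVP, in electronic energy, raises the barrier, counted from the separated molecules, by 1.3 kcal/mol. In the other description of that solvent, going from the gas phase to the SMD (solvation model based on density) continuum model of toluene at B3LYP-D3(BJ)/def2-SVP, in electronic energy, raises the barrier, counted from the separated molecules, by 1.3 kcal/mol. For acetonitrile, going from the gas phase to a conductor-like polarizable continuum model of acetonitrile at B3LYP-D3(BJ)/def2-SVP, in electronic energy, raises the barrier, counted from the separated molecules, by 2.5 kcal/mol. Finally, going from the gas phase to the SMD (solvation model based on density) continuum model of acetonitrile at B3LYP-D3(BJ)/def2-SVP, in electronic energy, raises the barrier, counted from the separated molecules, by 1.9 kcal/mol.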